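Look at the reactant, `C[C:6]1([N+:7](=[O:8])[O-:3])CCCCC[CH2:2]1`. C6 carries a methyl group and a nitro group, and in the ring it is bonded to C2, a methylene carbon whose two hydrogens include H2. The ring of this molecule has seven members, all of them carbon. Across the arrow stand two molecules, `C[C:6]1=[CH:2]CCCCC1` and `[N:7](=[O:8])[OH:3]`. As drawn, from left to right, this step is a five-centre loss of nitrous acid from a nitroalkane.

What is each product? The first is a ring alkene, a hydrocarbon that has lost all its nitrogen and oxygen. The second is the nitrous acid itself. In it, N7 bears O8 and O3, and O3 bears the former H2.

Which bonds are gone, and which are new? You can read that off by comparing the two sides. H2-C2 breaks, and C6-N7 breaks. H2-O3 forms: H2 passes from C2 to O3. C2-C6 rises to a double bond, and this is the double bond of the alkene.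

What about the formal charges? In the reactant, N7 carries a positive formal charge and O3 a negative one. On the product side, you will find no formal charge on either molecule.

The geometries come from B3LYP-D3(BJ)/def2-SVP and stay the same at both levels; all energies are electronic energies in the gas phase; a reaction energy is the difference between the separate, relaxed molecules of the two sides. For this step the calculation gives a reaction energy of 21.1 kcal/mol at M06-2X/def2-TZVP and of 20.5 kcal/mol at ωB97M-V/def2-TZVP; that is a shift of -0.6 kcal/mol. For this class (94 counted steps), the shift has a median of -0.6 kcal/mol, eight of ten from -0.9 kcal/mol to -0.1 kcal/mol; this step, not one of those counted, lies inside that span. For a further step in this class, the estimate of the reaction energy at ωB97M-V/def2-TZVP is the value at M06-2X/def2-TZVP less 0.6 kcal/mol, usually to within 0.5 kcal/mol (how far that span reaches from its median); it is the shift's spread that the margin measures: how near either level comes to the true value is another matter; 0.5 kcal/mol of margin on a median of 0.6 kcal/mol is more than half: what carries to a further step is the direction of the shift more than its size. Worked on this step, 21.1 kcal/mol less 0.6 kcal/mol makes 20.5 kcal/mol: the value at ωB97M-V/def2-TZVP, to the tenth; without the median shift the two values lie 0.6 kcal/mol apart.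

How often such an estimate holds was counted on some computed cases of the class; for further cases it may hold less often.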